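`COC[C:2]1=[CH:1][CH2:8][N:5]=[N:4][C@@H:3]1c1ccccc1>>COC/[C:2]([CH:1]=[CH2:8])=[CH:3]/c1ccccc1.[N:5]#[N:4]`

`Cl[C:2]1=[CH:1][CH2:8][N:5]=[N:4][C@@H:3]1c1ccccc1>>Cl/[C:2]([CH:1]=[CH2:8])=[CH:3]/c1ccccc1.[N:5]#[N:4]`

One class holds both reactions shown: taken from left to right as drawn, either one is a retro-Diels-Alder loss of dinitrogen from a 3,6-dihydropyridazine to a diene.

One group separates these two substrates: the methoxymethyl member carries a methoxymethyl group on C2 where the chloro member carries a chlorine atom. On the left-hand side of each reaction stands one molecule, a six-membered ring built from C1, C2, C3, N4, N5 and C8. N4 and N5 are the two ring nitrogens, joined by a double bond; C1 and C2 are the carbons of the ring's carbon-carbon double bond; C8 is a ring methylene; and C3 carries a hydrogen and the phenyl ring. On the right-hand side stand two molecules: dinitrogen, made of N4 and N5, and an open-chain diene running C8, C1, C2, C3, with the phenyl ring at its C3 end.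

Both members change in the same bonds. Two bonds break, C8-N5 and C3-N4. C1-C2 drops to a single bond. C8-C1 rises to a double bond, C2-C3 rises to a double bond, and N4-N5 rises to a triple bond.

The changed group sits on C2 on both sides, directly on an atom whose bonds change. On the left-hand side, C2 is the ring carbon next to C3, the carbon bonded to N4. On the right-hand side, C2 is an inner carbon of the diene, between C1 and C3. The methoxymethyl member has the group attached through its methylene carbon, the chloro member through the chlorine atom itself.

The same structures, those optimised in the gas phase, are used in both media; which member has the lower, that is the more negative, reaction energy is said only for differences above 1.0 kcal/mol; either member's reaction energy is a difference between the separate, relaxed molecules of the two sides: right-hand side less left-hand side; the reaction energies compared are electronic ones, from the single level B3LYP-D3(BJ)/def2-SVP.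

The methoxymethyl member's reaction energy in the gas phase amounts to -32.9 kcal/mol, the chloro member's to -34.1 kcal/mol, so that the chloro member lies 1.2 kcal/mol lower.

Taken in a conductor-like polarizable continuum model of acetonitrile, the reaction energy is -29.4 kcal/mol in the methoxymethyl member's case and -31.4 kcal/mol in the chloro member's; the difference comes to 2.0 kcal/mol, and the lower value belongs to the chloro member.

On paper, the chloro member's reaction forwards and the methoxymethyl member's backwards add up to an exchange, whose energy is the chloro member's reaction energy less the methoxymethyl member's.

The methoxymethyl member's reaction energy shifts by +3.5 kcal/mol between the gas phase and the conductor-like model of acetonitrile; the chloro member's shifts by +2.7 kcal/mol; the difference was -1.2 kcal/mol and becomes -2.0 kcal/mol: a change of 0.8 kcal/mol.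

For this class the count runs over 315 pairs, which draw on 253 reactions: by size, reaction energies shift by 3.2 kcal/mol in the median and differences change by 0.4 kcal/mol; eight in ten differences change by no more than 0.8 kcal/mol; for the 240 pairs that can be ranked in the gas phase, the ranking in the conductor-like model of acetonitrile is the same in 221, reversed in 1 and too close to call in 18; this pair is part of that count.

For a pair of the class that was not counted, estimate the difference in the conductor-like model of acetonitrile by the one in the gas phase; eight times out of ten the two lie within 0.8 kcal/mol; of the 240 ranked pairs the ranking survives in 221; single reaction energies are shifted at least twice as much, 3.2 kcal/mol against 0.4 kcal/mol in the median; what is measured is the change of medium, not the error of the continuum model.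

This pair's own difference changes by 0.8 kcal/mol between the two settings, within the rule's 0.8 kcal/mol; the chloro member stays the lower member, in the gas phase and in the conductor-like model of acetonitrile.

How often such an estimate holds was counted on some computed cases of the class; for further cases it may hold less often.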